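Which bonds change, between which atoms, in the step `CO[C:9](=O)[C@@:7]1(C)[CH:1]=[CH:3][CH:8]=[CH:6]1>>CO[C:9](=O)[C@@H:1]1[C:7](C)=[CH:6][CH:8]=[CH:3]1`, and how high is its barrier? The reactant, `CO[C:9](=O)[C:7]1(C)[CH:1]=[CH:3][CH:8]=[CH:6]1`, has a ring of five carbon atoms, and C7 is its one saturated carbon. C7 bears a methyl group and the ester group, and with its ring neighbours C1 and C6 that makes four carbon neighbours. The ester group is joined to C7 through its carbonyl carbon C9, which also carries a doubly bonded oxygen and a methoxy group. C1 and C6 each bear one hydrogen, and so do C3 and C8, the two remaining ring atoms. The ring double bonds are C1-C3 and C8-C6, linked by the single bond C3-C8.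

As drawn, from left to right, this step is a [1,5]-sigmatropic shift of an acyl group around a cyclopentadiene ring.

The migrating atom is C9, and it keeps its oxygen atoms and the methoxy group. The C9-C7 bond breaks and a new C9-C1 bond forms, with C1 the ring neighbour of C7. In the same step, the ring bonds change as well: C1-C3 drops to a single bond, C8-C6 drops to a single bond, C7-C6 rises to a double bond, and C3-C8 rises to a double bond. The methyl group stays on C7, and each ring hydrogen stays on its carbon. In the product, `CO[C:9](=O)[C@H:1]1[CH:3]=[CH:8][CH:6]=[C:7]1C`, C1 is the saturated ring carbon and bears the ester group and a hydrogen, while C7 is now a doubly bonded ring carbon bearing the methyl group.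

Barriers from the reactant at its lowest located minimum, in electronic energy, in the gas phase, on geometries optimised at B3LYP-D3(BJ)/def2-SVP. From B3LYP-D3(BJ)/def2-SVP to ωB97M-V/def2-TZVP this step's barrier goes from 27.9 kcal/mol to 30.7 kcal/mol: by +2.8 kcal/mol. In its class, 60 steps computed alike, the same change comes to +2.2 kcal/mol in the median and to between 0.0 kcal/mol and +3.2 kcal/mol in eight of ten: this step lies inside that span. A next step of this class computed alike: its barrier at B3LYP-D3(BJ)/def2-SVP plus the class's median, give or take 2.2 kcal/mol, is what to expect at ωB97M-V/def2-TZVP: it held in eight of ten or more of these steps. On this step itself 27.9 kcal/mol with the median added gives 30.1 kcal/mol, 0.6 kcal/mol from the 30.7 kcal/mol at ωB97M-V/def2-TZVP: within that allowance.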